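How far along its path does the saddle point of this step lie, how does that go with the reaction energy inside its class and from class to class, and does this step go with its class?

At the reactant end of the path, before any bond has started to change, there is one molecule, `O=S1(=O)CC=C[C@@H]1c1ccc(Cl)cc1`. The reaction as drawn, with labels on the reacting atoms, is `O=[S:1]1(=O)[CH2:5][CH:4]=[CH:3][C@@H:7]1c1ccc(Cl)cc1>>O=[S:1]=O.Clc1ccc(/[CH:7]=[CH:3]\[CH:4]=[CH2:5])cc1`. As drawn, from left to right, this step is a cheletropic loss of sulfur dioxide from a 3-sulfolene to a diene.

The reactant is a cyclic sulfone. Its ring has five members: S1, C5, C4, C3 and C7. S1 carries two oxygen atoms, each drawn with a double bond, and it is bonded to two ring carbons, C5 and C7. C5 is a methylene carbon with two hydrogens, and its other ring neighbour is C4. C4 and C3 each carry one hydrogen and are joined by the carbon-carbon double bond of the ring. C7 stands between C3 and S1; it carries one hydrogen and the para-chlorophenyl group, and it is the one stereocentre of the molecule. The two carbons bonded to sulfur therefore differ as drawn: C5 bears hydrogens alone beside its ring bonds, while C7 bears the aryl group. The chlorine stands para to C7 on the aryl ring, and no bond of that ring changes.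

Two products stand at the other end of the path. One is sulfur dioxide, `O=[S:1]=O`, which holds S1 and its two oxygen atoms. The other is the open-chain diene `[CH2:5]=[CH:4]/[CH:3]=[CH:7]\c1ccc(Cl)cc1`, which holds the four carbons in the row C7, C3, C4, C5, with the aryl ring on C7 at one end and the methylene carbon C5 at the other. In the diene C3, C4 and C7 each carry one hydrogen, and C5 carries two.

Two bonds break: C5-S1 and C7-S1. In the carbon chain, C5-C4 rises to a double bond, C3-C7 rises to a double bond, and C4-C3 drops to a single bond. C7 keeps the aryl group, so in the diene the aryl ring stands directly on the double bond C3-C7.

How far a bond has come means the share that it has made of its change in Wiberg bond order between the path's two ends; energies are electronic, at B3LYP-D3(BJ)/def2-SVP, in the gas phase, counted from the minimum at the reactant end of the path. This step's barrier is 18.5 kcal/mol and its reaction energy +0.9 kcal/mol. The saddle point has C5-S1 at 2.24 Å (bond order 0.39) and C7-S1 at 2.47 Å (bond order 0.25). There the two breaking bonds have come 57% of their way on the mean; in its class, 408 steps computed alike, the median is 54% and eight of ten lie between 50% and 58%: this step lies at the upper edge of that span, within a point of its end. These steps split at their median reaction energy, +1.1 kcal/mol: the half with the lower reaction energies has its saddle points at a median of 54%, the other half at 55%: within a point of each other: in this class the two halves do not part; this step is of the half with the lower reaction energies. Taken class by class, 87 classes computed alike: the classes' saddle points lie at a median of 27% in the third with the most downhill median reaction energies (-107.9 kcal/mol to -31.5 kcal/mol), 39% in the middle third, 51% in the third at the uphill end (-9.5 kcal/mol to +39.7 kcal/mol); this step's class, at +1.1 kcal/mol, belongs to the last third; for related steps textbooks know this direction, the more downhill the earlier the saddle point, as the Hammond postulate. A next step of this step's class has 4 points to allow for around the class's median: eight of ten or more of its steps keep within that. On the same geometries the more reliable ωB97M-V/def2-TZVP gives this step a barrier of 33.8 kcal/mol and a reaction energy of +13.7 kcal/mol. At ωB97M-V/def2-TZVP the median reaction energy for this step's class would be about +14 kcal/mol in place of +1.1 kcal/mol.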